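Which bonds are new and which are gone when the two molecules of this step combine, and between which labelled atoms?

On the left, `C[C:7](=[O:2])[CH:4]=[C:9]=[O:8]` has a methyl group and the oxygen O2 on the ketone carbon C7, and C4, with its one hydrogen, links C7 to the ketene carbon C9, which bears O8; `COC[CH:3]=[O:6]` is an aldehyde with a methoxymethyl group and one hydrogen on C3, which bears O6. On the right stands `COC[C@H:3]1[O:2][C:7](C)=[CH:4][C:9](=[O:8])[O:6]1`.

The step drawn here, read from left to right, is a [4+2] cycloaddition of an alpha-oxoketene with a carbonyl compound to a 1,3-dioxin-4-one.

The product is one molecule with a six-membered ring made of C3, O2, C7, C4, C9 and O6. Two bonds form: O2-C3 joins the ketone oxygen of the first molecule to the aldehyde carbon of the second, and C9-O6 joins the ketene carbon to the aldehyde oxygen. O2-C7 drops to a single bond. C4-C9 drops to a single bond. C3-O6 drops to a single bond. C7-C4 rises to a double bond. On the product side C3 is a stereocentre carrying a hydrogen, the methoxymethyl group, O2 and O6, with one configuration drawn; C7 carries the methyl group, and C9 carries O8 as a carbonyl oxygen.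

A reaction energy is the difference between the separate, relaxed molecules of the two sides; the geometries come from B3LYP-D3(BJ)/def2-SVP and stay the same at both levels; the comparison is of electronic energies in the gas phase. For this step the calculation gives a reaction energy of -35.5 kcal/mol at M06-2X/def2-TZVP and of -33.5 kcal/mol at ωB97M-V/def2-TZVP; that is a shift of +2.0 kcal/mol. Over 473 counted steps of this class, shifts run from +1.2 kcal/mol to +2.5 kcal/mol in eight cases of ten, with a median of +1.9 kcal/mol; this step is among those counted and lies inside that span. As to a further step of the class, the reaction energy at ωB97M-V/def2-TZVP is estimated as the one at M06-2X/def2-TZVP plus 1.9 kcal/mol, usually to within 0.7 kcal/mol, as far as that span reaches from the median; that margin is on the change of level alone. For this step the rule yields -35.5 kcal/mol plus 1.9 kcal/mol, that is -33.6 kcal/mol; the value computed at ωB97M-V/def2-TZVP is -33.5 kcal/mol, 0.1 kcal/mol away, inside the margin.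

How often such an estimate holds was counted on some computed cases of the class; for further cases it may hold less often.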